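Which bonds change in `C[CH:1]=[C:4]=O.C[CH:7]=[C:8]=O>>C[C@H:1]1[C:4](=O)[C@H:7](C)[C:8]1=O`, how high is its barrier, and what margin does a further reaction of its class need?

C1-C8 forms and C4-C7 forms; C1-C4 drops to a single bond and C7-C8 drops to a single bond. As drawn, from left to right, this step is a [2+2] cycloaddition of two ketenes to a cyclobutane-1,3-dione.

The two reactants are the same molecule, `CC=C=O`, and the labels tell the copies apart. In `C[CH:1]=[C:4]=O`, C1 carries a methyl group and a hydrogen and is doubly bonded to C4; C4 also has a double bond to oxygen and carries no other substituent. In `C[CH:7]=[C:8]=O`, the roles are the same: C7 carries a methyl group and a hydrogen and is doubly bonded to C8, and C8 has the double bond to oxygen. The new connections run crosswise, each joining the methyl-bearing carbon of one molecule to the oxygen-bearing carbon of the other: C1 is joined to C8, and C7 is joined to C4. C1 and C7 remain unbonded to each other, and so do C4 and C8. No bond is broken outright, and no atom leaves: every atom of the two reactants is in the product. The two carbon-oxygen double bonds are drawn on both sides of the arrow, and the methyl groups and the hydrogens on C1 and C7 remain in place. C4 and C8 bear no hydrogen on either side.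

New in the product is a four-membered ring of carbon atoms, C1, C4, C7 and C8 in sequence. C4 and C8 are its two carbonyl carbons, on non-adjacent ring atoms, and C1 and C7 each bear a methyl group and a hydrogen and are drawn as stereocentres.

Counted from the separated molecules; in this class two molecules meet at the saddle point; all at B3LYP-D3(BJ)/def2-SVP, geometries and harmonic frequencies too, as ideal gases at 298.15 K and 1 atm each. The Gibbs free energy of activation is the electronic barrier plus the changes in zero-point energy and thermal enthalpy, plus the entropy term, which is minus the temperature times the change in entropy. This reaction's barrier: 14.5 kcal/mol in electronic energy, 28.4 kcal/mol in free energy; the correction is +13.9 kcal/mol. By itself the entropy term is +13.1 kcal/mol: two molecules that moved freely are one unit at the saddle point, and that motion is now vibration. 99 reactions counted for the class: a median correction of +13.8 kcal/mol, four in five between +12.9 kcal/mol and +14.7 kcal/mol; here it lies inside that range. Adding 13.8 kcal/mol to the electronic barrier of each of these reactions gave the one in free energy to within 0.9 kcal/mol in at least four cases in five: the margin to keep. For this reaction the sum is 28.3 kcal/mol, the computed barrier 28.4 kcal/mol: a gap of 0.1 kcal/mol, inside the margin.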